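Which end of the alkyne goes to the oxygen of the nitrone, and which end goes to its carbon?

Start with what the drawing gives you. The nitrone is `C/[N+:1]([O-:7])=[CH:5]/c1cccc(Cl)c1`. Its N1 carries a methyl group and O7, and N1 is doubly bonded to C5. That carbon bears one hydrogen and a meta-chlorophenyl ring, so one end of the dipole has a ring attached and the other end, O7, has no substituent at all. The alkyne is `FC(F)C[C:4]#[CH:9]`. Its triple bond joins C4 and C9: C9 is the terminal carbon with its hydrogen, and C4 carries the difluoroethyl chain, with a methylene group between C4 and the carbon that holds the two fluorines.

Now the fork. The two ends of the alkyne are different, so it can meet the nitrone in two ways. Each way makes two new bonds and closes a five-membered ring of N1, O7 and three carbons. In one way C5-C9 forms and O7-C4 forms, which puts the substituted alkyne carbon on oxygen: `C/[N+:1]([O-:7])=[CH:5]/c1cccc(Cl)c1.FC(F)C[C:4]#[CH:9]>>C[N:1]1[O:7][C:4](CC(F)F)=[CH:9][C@@H:5]1c1cccc(Cl)c1`. In the other way C5-C4 forms and O7-C9 forms, which puts it on carbon: `C/[N+:1]([O-:7])=[CH:5]/c1cccc(Cl)c1.FC(F)C[C:4]#[CH:9]>>C[N:1]1[O:7][CH:9]=[C:4](CC(F)F)[C@@H:5]1c1cccc(Cl)c1`. In both, C5-N1 drops to a single bond and C4-C9 drops to a double bond. Call these the substituted carbon at oxygen path and the substituted carbon at carbon path.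

What would one say from the structures alone? The forecaster reasoned that the chain on C4 and the aryl ring on C5 should be kept apart in the forming ring, with C4 going to the small O7. It reasoned that the decisive contact would be between the filled orbital of the nitrone and the empty orbital of the alkyne. It mistakenly thought that C5 would hold the larger lobe on the nitrone side, though in a nitrone's highest filled orbital that lobe is on the oxygen, and it thought that C9 would hold the larger lobe on the alkyne side. It argued that the difluoroethyl chain would act only through its methylene group, and that this pull would leave the polarization of the alkyne unchanged. The forecaster expected that the substituted carbon at oxygen path would have the lower barrier. It reasoned that, with the lobes as it had placed them, the two effects would reinforce each other, and that the gap should be of the kind that one alkyl group against one hydrogen would give.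

For the numbers, here the level is ωB97M-V/def2-TZVP//B3LYP-D3(BJ)/def2-SVP in the gas phase, energies are told in electronic energy and a barrier is measured from the separated molecules, save where something else is named. On the order of the two barriers, the blind forecast that the substituted carbon at oxygen path would have the lower barrier holds: the barrier in electronic energy above the separated molecules at ωB97M-V/def2-TZVP//B3LYP-D3(BJ)/def2-SVP in the gas phase on the substituted carbon at carbon path, 14.3 kcal/mol, is higher than that on the substituted carbon at oxygen path, 13.1 kcal/mol. The blind forecast of 2.0 kcal/mol for the gap by which the substituted carbon at oxygen path would lie below the other, both barriers taken in electronic energy above the separated molecules at ωB97M-V/def2-TZVP//B3LYP-D3(BJ)/def2-SVP in the gas phase, came out 0.8 kcal/mol too large, which counts as a hit.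

In the calculation itself, the barrier in electronic energy above the separated molecules at ωB97M-V/def2-TZVP//B3LYP-D3(BJ)/def2-SVP in the gas phase of the substituted carbon at oxygen path lies 1.2 kcal/mol below that of the substituted carbon at carbon path. Back at the fork, the substituted carbon at oxygen path is favoured over the substituted carbon at carbon path, of the paths computed. The two products can be set beside each other too: the reaction energy in electronic energy between the separate, relaxed molecules of the two sides at ωB97M-V/def2-TZVP//B3LYP-D3(BJ)/def2-SVP in the gas phase on the substituted carbon at oxygen path, -49.0 kcal/mol, is lower than that on the substituted carbon at carbon path, -47.7 kcal/mol. A second pair of barriers comes from the method that gave the geometries: the barrier in electronic energy above the separated molecules at B3LYP-D3(BJ)/def2-SVP in the gas phase on the substituted carbon at carbon path, 9.2 kcal/mol, and that on the substituted carbon at oxygen path, 8.4 kcal/mol, are about the same.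

What do the two transition states have in common? The bond orders are of Wiberg's kind, in the IAO basis and the charges are IAO charges, at B3LYP-D3(BJ)/def2-SVP. The transition state is early in both paths, and the two paths are about the same in the mean share of their change in bond order that the two forming bonds have made and the charge on C5, all at the transition state.

Look next at how evenly the two new bonds are made on each path. The synchronicity at the transition state of the substituted carbon at carbon path, 0.98, is larger than that at the transition state of the substituted carbon at oxygen path, 0.90. O7-C9 and C5-C4 are about equally far along at the transition state of the substituted carbon at carbon path.

Charge on the reacting atoms is the other place to look. Take the two alkyne carbons: the calculation has -0.26 e on C9 at the transition state of the substituted carbon at oxygen path and 0.02 e on C4. The same two atoms carry -0.10 e on C4 at the transition state of the substituted carbon at carbon path and -0.14 e on C9. On the oxygen, the charge on O7 at the transition state of the substituted carbon at carbon path, -0.41 e, is more positive than that at the transition state of the substituted carbon at oxygen path, -0.45 e.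

Does the charge on O7 go along with the barrier in this pair?

In this pair the lower barrier in electronic energy above the separated molecules at ωB97M-V/def2-TZVP//B3LYP-D3(BJ)/def2-SVP in the gas phase goes with the more negative charge on O7 at the transition state.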